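`C[CH:7]1[NH:9][N:5](O)[CH:1](C)[CH2:8]1`

Notes to self on the ring of atoms in which the bonds change: C1, N5, N9, C7 and C8. In the reactant `C[CH:7]1[NH:9][N:5](O)[CH:1](C)[CH2:8]1` these atoms are joined in a cycle as drawn, with a methyl group on C1, a methyl group on C7, a hydroxyl group on N5 and a hydrogen on N9. The whole step is `C[CH:7]1[NH:9][N:5](O)[CH:1](C)[CH2:8]1>>C[CH-:7]/[NH+:9]=[N:5]/O.C[CH:1]=[CH2:8]`.

Reading off the drawings: C7-C8 breaks and C1-N5 breaks, and the molecule comes apart into two fragments. One fragment is propene, `[CH2:8]=[CH:1]C`, in which C1-C8 rises to a double bond. The other is `C[CH-:7]/[NH+:9]=[N:5]/O`, which keeps the chain C7, N9, N5 with the hydroxyl group still on N5. There N5-N9 rises to a double bond, C7 is drawn with a negative formal charge and N9 with a positive one. At the saddle point the reacting atoms form a ring of five atoms.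

The saddle point and the minima on both sides were optimised at B3LYP-D3(BJ)/def2-SVP in the gas phase; each other level named below is a single point on those structures. Convention for the energies: what follows is electronic energy at B3LYP-D3(BJ)/def2-SVP in the gas phase wherever nothing else is named, with each barrier counted from the minimum at the reactant end of the path.

Open questions for myself. How high is the barrier for splitting two ring bonds in the same step? What does the separation cost between the two end minima? How much does each number differ when another level is applied to these same structures?

For the geometry's own level, the calculation finds a barrier in electronic energy above the minimum at the reactant end of the path at B3LYP-D3(BJ)/def2-SVP in the gas phase that comes to 46.2 kcal/mol. Between the ends of the path it has a reaction energy in electronic energy between the minima at the two ends of the path at B3LYP-D3(BJ)/def2-SVP in the gas phase that comes to 39.9 kcal/mol.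

Next level by name, the one written with the dispersion term left off. Here the result is a barrier in electronic energy above the minimum at the reactant end of the path at B3LYP/def2-SVP//B3LYP-D3(BJ)/def2-SVP in the gas phase that comes to 46.4 kcal/mol. Against the starting level, going from B3LYP-D3(BJ)/def2-SVP to B3LYP/def2-SVP//B3LYP-D3(BJ)/def2-SVP, in electronic energy in the gas phase, moves the barrier, counted from the minimum at the reactant end of the path, by 0.2 kcal/mol, which counts as about the same. The accompanying value for the two ends is a reaction energy in electronic energy between the minima at the two ends of the path at B3LYP/def2-SVP//B3LYP-D3(BJ)/def2-SVP in the gas phase that comes to 37.4 kcal/mol.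

Then the third level in my set. The single points yield a barrier in electronic energy above the minimum at the reactant end of the path at M06-2X/def2-TZVP//B3LYP-D3(BJ)/def2-SVP in the gas phase that comes to 56.6 kcal/mol. For the fragments against the ring compound I note a reaction energy in electronic energy between the minima at the two ends of the path at M06-2X/def2-TZVP//B3LYP-D3(BJ)/def2-SVP in the gas phase that comes to 48.1 kcal/mol. As for the shift, going from B3LYP-D3(BJ)/def2-SVP to M06-2X/def2-TZVP//B3LYP-D3(BJ)/def2-SVP, in electronic energy in the gas phase, raises the barrier, counted from the minimum at the reactant end of the path, by 10.4 kcal/mol.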